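`FC(F)[C:8]1=[CH:9][C@@H:6](c2ccccc2)[N:2]=[N:3][CH2:1]1>>FC(F)[C:8](/[CH:9]=[CH:6]/c1ccccc1)=[CH2:1].[N:2]#[N:3]`

`O=C[C:8]1=[CH:9][C@H:6](c2ccccc2)[N:2]=[N:3][CH2:1]1>>O=C[C:8](/[CH:9]=[CH:6]/c1ccccc1)=[CH2:1].[N:2]#[N:3]`

As drawn, from left to right, either reaction is a retro-Diels-Alder loss of dinitrogen from a 3,6-dihydropyridazine to a diene.

What stays the same in both reactions is the ring and every bond change within it. Each reactant is a six-membered ring of four carbons and two adjacent nitrogens, with one carbon-carbon double bond and one nitrogen-nitrogen double bond. Going round the ring from the methylene carbon C1, the atoms are N3, N2, C6, C9 and C8, and C8 closes back onto C1. C6 carries a phenyl group and one hydrogen, and C9 carries one hydrogen. As drawn, two bonds break, C6-N2 and C1-N3, and no bond forms between atoms that were unbonded in the reactant. N3-N2 rises to a triple bond. C9-C8 drops to a single bond, while C6-C9 and C8-C1 each rise to a double bond. The one group that is changed stands on C8: the difluoromethyl member carries a difluoromethyl group there, and the formyl member a formyl group. C8 keeps all three of its neighbours and breaks no bond itself. It stands next to C1, which loses its bond to N3. The products are dinitrogen and an open-chain diene, whose four carbons run C1, C8, C9, C6, with the phenyl group at the C6 end and the changed group on the inner carbon C8.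

Both levels use one set of geometries, optimised at B3LYP-D3(BJ)/def2-SVP; a gap is called only where it is larger than 1.0 kcal/mol; every barrier below is an electronic energy in the gas phase; a barrier means, for both members, the height above the reactant at its lowest located minimum.

The difluoromethyl member's barrier stands at 9.0 kcal/mol and the formyl member's at 7.2 kcal/mol at M06-2X/def2-TZVP; between the two lies a gap of 1.8 kcal/mol, the formyl member being the lower.

The barriers at ωB97M-V/def2-TZVP are 10.5 kcal/mol for the difluoromethyl member and 8.4 kcal/mol for the formyl member: the formyl member has the lower barrier, by 2.1 kcal/mol.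

Going from M06-2X/def2-TZVP to ωB97M-V/def2-TZVP, the barrier of the difluoromethyl member moves by +1.5 kcal/mol, that of the formyl member by +1.2 kcal/mol; the gap between the two, counted as the formyl member's barrier less the difluoromethyl member's, changes from -1.8 kcal/mol to -2.1 kcal/mol, by 0.3 kcal/mol.

With 315 pairs of 253 reactions of this class counted, a barrier's move has a median size of 1.1 kcal/mol, a gap's move one of 0.2 kcal/mol, and eight of ten gaps move by no more than 0.3 kcal/mol; the order that is called at M06-2X/def2-TZVP, in 146 pairs, stands at ωB97M-V/def2-TZVP in 133, is turned round in none and is too close to call in 13; this pair is among those counted.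

As for a further pair of this class, what the gap is at M06-2X/def2-TZVP serves as the estimate at ωB97M-V/def2-TZVP, and eight of ten stay within 0.3 kcal/mol of that; the barriers themselves move at least twice as far: 1.1 kcal/mol in the median against 0.2 kcal/mol; how true either level is lies outside these numbers.

With 0.3 kcal/mol, the move of this pair's gap lies within the allowance of 0.3 kcal/mol; the pair's order holds: the formyl member has the lower barrier at M06-2X/def2-TZVP and at ωB97M-V/def2-TZVP.

How often such an estimate holds was counted on some computed cases of the class; for further cases it may hold less often.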